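Question: for the step `C/C([N:8]=O)=[C:2](\N)[CH:3](C)C>>CC([N:8]([O-])[CH:3](C)C)=[C:2]=[NH2+]`, how high is the barrier, how long are the two changing bonds at the saddle point, and where along the path does that saddle point lie?

The forecaster thought at once of a shift of a saturated carbon. In the drawn structures the isopropyl carbon C3 is bonded to C2 in the reactant `C/C([N:8]=O)=[C:2](\N)[CH:3](C)C` and to the nitroso nitrogen N8 in the product `CC(=[C:2]=[NH2+])[N:8]([O-])[CH:3](C)C`. C3-C2 breaks and C3-N8 forms, and both changes take place at the one migrating carbon. C2 carries the amino group, and N8 sits on the neighbouring carbon of the double bond. The product is drawn with a negative formal charge on oxygen and a positive one on the terminal nitrogen.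

The forecaster pictured C3 bridging C2 and N8 in a cramped cyclic arrangement with poor overlap. It reasoned that the amino group could push electrons toward C2 as the bond to C3 gives way, and that N8 could take up the migrating carbon while oxygen receives the negative charge. A charge-separated product with no surroundings to support it should lie well above the neutral reactant, the forecaster argued. The barrier would then have to cover that climb and the cost of the bridged geometry on top of it. The forecaster thought that a secondary carbon should migrate more readily than a methyl group, and that the push and pull of the substituents would take something off the cost. From the high-lying product the forecaster inferred that the saddle point should look like the product. The old bond was expected to be mostly gone and the new one substantially made. Both partial bonds should be stretched to similar lengths, and the forecaster expected the new bond to be the shorter of the two.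

Now the calculation, starting with geometry. The bond that gives way begins as C3-C2 at 1.52 Å at the reactant end of the path, and the optimised saddle point has C3-C2 at 2.39 Å at the transition state. For this distance, the forecast of 2.15 Å for C3-C2 was 0.24 Å too short. The bond to nitrogen ends as C3-N8 at 1.51 Å at the product end of the path, and on the way there the calculation finds C3-N8 at 2.21 Å at the transition state. The forecast of 2.05 Å for C3-N8 was 0.16 Å too short.

The energy needs a convention: unless something else is named, an energy here is an electronic energy at ωB97M-V/def2-TZVP on geometries from B3LYP-D3(BJ)/def2-SVP in the gas phase, and a barrier is counted from the minimum at the reactant end of the path. The product minimum is reached with a 28.8 kcal/mol reaction energy in electronic energy between the minima at the two ends of the path at ωB97M-V/def2-TZVP//B3LYP-D3(BJ)/def2-SVP in the gas phase. The climb to the saddle point comes out as a barrier of 81.0 kcal/mol in electronic energy above the minimum at the reactant end of the path at ωB97M-V/def2-TZVP//B3LYP-D3(BJ)/def2-SVP in the gas phase. On the height of that climb, the blind forecast of 48.0 kcal/mol for the barrier in electronic energy above the minimum at the reactant end of the path at ωB97M-V/def2-TZVP//B3LYP-D3(BJ)/def2-SVP in the gas phase was 33.0 kcal/mol too low.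

What remains is how far the two bonds have come at the top. A word on the measures used: the bond orders are of Wiberg's kind, in the IAO basis and the charges are IAO charges, at B3LYP-D3(BJ)/def2-SVP. The saddle point shows C3-C2 with a bond order of 0.38 at the transition state and C3-N8 with a bond order of 0.29. Expressed as progress, C3-C2 stands at 63% of its change in bond order, while C3-N8 stands at 32% of its change in bond order. In the calculation the path runs in one stage, and along the path C3-N8 lags behind C3-C2. The computed structure also carries a synchronicity of 0.68 at the transition state. Averaged over both, the two forming and breaking bonds have made 48% of their change in bond order on average at the transition state. As to the place of the saddle point along the path, the blind forecast that the transition state would be late does not hold: this is a central transition state.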